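Let us begin where the forecaster began. The forecaster saw the two structures, the bonds that change, the level and the medium; it saw no number of the calculation. We put the same drawing on the board: `COC(=O)[c:7]1c(=O)o[cH:1][cH:3][cH:6]1.c1coc([CH:9]=[CH2:5])c1>>COC(=O)[C@@:7]12C(=O)O[C@@H:1]([CH:3]=[CH:6]1)[C@H:9](c1ccco1)[CH2:5]2`. As drawn, from left to right, this step is a Diels-Alder reaction of a 2-pyrone with an alkene. Partner A is `COC(=O)[c:7]1[cH:6][cH:3][cH:1]oc1=O`, which bears C1, C3, C6 and C7, and partner B is `[CH2:5]=[CH:9]c1ccco1`, which bears C5 and C9.

Now we read the drawing. Partner A is a six-membered ring: C1 stands next to the ring oxygen, C7 carries the ester group and stands next to the ring carbonyl, and C6 and C3 lie between C7 and C1. In partner B, C9 carries the furan ring and C5 is the methylene end of the vinyl group. Two bonds form, C7-C5 and C1-C9.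

The forecaster judged partner A to be electron-poor, with the ring and the ester group both working that way. It thought the furan oxygen would push density into the vinyl group. It reasoned that C5 would be the most nucleophilic site. The forecaster expected the charge passing to the diene to be concentrated between C5 and C7. C7-C5 should therefore be the tighter contact at the saddle point. The furyl group on C9 should keep C1-C9 the looser one. The forecaster concluded that the transition state would be central. For the height of the barrier, the forecaster reasoned that the electronic match of the partners would help, while disrupting the pyrone ring and making a quaternary carbon at C7 would cost energy. From that balance it guessed a value.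

We go to the saddle point, which carries a single imaginary frequency of 482i cm-1. At the C7 end the optimised structure has C7-C5 measuring 2.14 Å at the transition state, and the forecast of 2.15 Å for C7-C5 was 0.01 Å too long, which counts as a hit. At the C1 end the computed geometry has C1-C9 measuring 2.22 Å. The forecast of 2.45 Å for C1-C9 was 0.23 Å too long. For scale, we glance down the path: C7-C5 measuring 1.57 Å at the product end of the path and C1-C9 measuring 1.56 Å.

For the look of the saddle point we need a yardstick: the charges are IAO charges and the bond orders are of Wiberg's kind, in the IAO basis, at B3LYP-D3(BJ)/def2-SVP. On that yardstick we read C7-C5 with a bond order of 0.43 at the transition state and C1-C9 with a bond order of 0.36. Counted as progress, C7-C5 has made 46% of its change in bond order, and C1-C9 has made 39% of its change in bond order. On average the two forming bonds stand at 42% of their change in bond order, and the blind forecast that the transition state would be central holds: this is a central transition state.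

Around the ring of partner A the same structure has C6-C3 with a bond order of 1.53 at the transition state, C7-C6 with a bond order of 1.26 and C3-C1 with a bond order of 1.33. The vinyl unit has C5-C9 with a bond order of 1.39. What does the path look like as a whole? The path runs in one stage. Along the path C7-C5 and C1-C9 change together, with a synchronicity of 0.92 at the transition state.

Next we look between the partners. Here partner B has given up 0.06 e of charge at the transition state, and partner A has taken up 0.06 e of charge at the transition state. For the frontier orbitals, the gap from the HOMO of partner B to the LUMO of partner A at B3LYP-D3(BJ)/def2-SVP, 3.4 eV, is smaller than the gap from the HOMO of partner A to the LUMO of partner B at B3LYP-D3(BJ)/def2-SVP, 5.9 eV.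

That leaves the energies. The level is PBE0-D3(BJ)/def2-SVP//B3LYP-D3(BJ)/def2-SVP in the gas phase and the energies are given in free energy (low modes after Grimme, 1 M), unless something else is named; a barrier is counted from the complex of the two partners. Across the whole step the calculation has a reaction energy in free energy (low modes after Grimme, 1 M) between the minima at the two ends of the path at PBE0-D3(BJ)/def2-SVP//B3LYP-D3(BJ)/def2-SVP in the gas phase that comes to -18.4 kcal/mol. We try two continuum media on the saddle point. Going from the gas phase to a conductor-like polarizable continuum model of acetonitrile at B3LYP-D3(BJ)/def2-SVP, in electronic energy, raises the barrier, counted from the separated molecules, by 1.1 kcal/mol. Going from the gas phase to a conductor-like polarizable continuum model of toluene at B3LYP-D3(BJ)/def2-SVP, in electronic energy, moves the barrier, counted from the separated molecules, by 0.6 kcal/mol, which counts as about the same. As for the climb itself, the barrier in free energy (low modes after Grimme, 1 M) above the complex of the two partners in the gas phase, always with the saddle point and the minima on both sides as optimised at B3LYP-D3(BJ)/def2-SVP, comes to 26.9 kcal/mol at B3LYP-D3(BJ)/def2-SVP, 27.6 kcal/mol at M06-2X/6-311+G(d,p), 28.9 kcal/mol at ωB97M-V/def2-TZVP, 31.4 kcal/mol at ωB97X-D/def2-TZVP and 23.0 kcal/mol at PBE0-D3(BJ)/def2-SVP. The blind forecast of 24.0 kcal/mol for the barrier in free energy (low modes after Grimme, 1 M) above the complex of the two partners at PBE0-D3(BJ)/def2-SVP//B3LYP-D3(BJ)/def2-SVP in the gas phase was 1.0 kcal/mol too high, which counts as a hit.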